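One five-membered ring stands at the start of both paths: reading round `N#CC[C@H:5]1[CH:6]=[CH:2][CH2:8][S:4]1(=O)=O`, the atoms are S4, C5, C6, C2 and C8, with a double bond between C6 and C2, two oxygen atoms on S4, and a cyanomethyl group on C5. The E-alkene path is drawn from the same ring with the opposite configuration marked at C5, `N#CC[C@@H:5]1[CH:6]=[CH:2][CH2:8][S:4]1(=O)=O`. The two drawings are mirror images, and either enantiomer can take either path. The bonds that change are identical on the two paths. C5-S4 breaks, C8-S4 breaks, C5-C6 rises to a double bond, C2-C8 rises to a double bond, and C6-C2 drops to a single bond. S4 leaves with its two oxygen atoms as sulfur dioxide, while C5, C6, C2 and C8 stay joined as the four-carbon chain of a diene that still bears the cyanomethyl group. The paths differ in the name of the new double bond at C5-C6. In the Z-alkene path, `N#CC[C@H:5]1[CH:6]=[CH:2][CH2:8][S:4]1(=O)=O>>N#CC/[CH:5]=[CH:6]\[CH:2]=[CH2:8].O=[S:4]=O`, the cyanomethyl group and the vinyl group stand on the same side of that bond; in the E-alkene path, `N#CC[C@@H:5]1[CH:6]=[CH:2][CH2:8][S:4]1(=O)=O>>N#CC/[CH:5]=[CH:6]/[CH:2]=[CH2:8].O=[S:4]=O`, they stand on opposite sides.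

For the changes at the reacting atoms, by bond order is meant the Wiberg bond order in the IAO basis, by charge the IAO charge, at B3LYP-D3(BJ)/def2-SVP. How evenly do the two breaking bonds change at each transition state? What charge does S4 carry there? How high is each barrier, and which path has the lower one?

As for the position of the saddle point on each path, the transition state is central in both paths. On the Z-alkene path, the optimised saddle point has S4 with a charge of 1.49 e at the Z-alkene transition state. The E-alkene path comes to a saddle point with S4 with a charge of 1.51 e at the E-alkene transition state.

The heights of the two saddle points are the next question. What follows is electronic energy at ωB97M-V/def2-TZVP on geometries from B3LYP-D3(BJ)/def2-SVP in the gas phase wherever nothing else is named, with each barrier counted from the reactant at its lowest located minimum. Side by side, from the Z-alkene path to the E-alkene path the barrier in electronic energy above the reactant at its lowest located minimum at ωB97M-V/def2-TZVP//B3LYP-D3(BJ)/def2-SVP in the gas phase goes down by 5.8 kcal/mol, from 40.0 kcal/mol to 34.2 kcal/mol. On these two barriers, the E-alkene path is favoured over the Z-alkene path, of the paths computed.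

What sets the two transition states apart? For the pair of breaking bonds, the synchronicity at the E-alkene transition state, 0.87, is smaller than that at the Z-alkene transition state, 0.98. On the remaining measures of progress and charge, the two paths are about the same in the mean share of their change in bond order that the two breaking bonds have made, the charge on C5 and the charge on C8, all at the transition state. The two sides of each reaction, the ring on one and the diene with sulfur dioxide on the other, give a further comparison: the reaction energy in electronic energy between the separate, relaxed molecules of the two sides at ωB97M-V/def2-TZVP//B3LYP-D3(BJ)/def2-SVP in the gas phase on the E-alkene path, 15.3 kcal/mol, is lower than that on the Z-alkene path, 17.5 kcal/mol. A second pair of barriers comes from the level used for the geometries: the barrier in electronic energy above the reactant at its lowest located minimum at B3LYP-D3(BJ)/def2-SVP in the gas phase on the E-alkene path, 21.1 kcal/mol, is lower than that on the Z-alkene path, 25.0 kcal/mol.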